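Bonds that have to break, reading `CNC(=O)[C@H]1C[C@@:2]2(C)[N:8]=[CH:6][C@@H:4]1[N:9]=[N:7]2>>CNC(=O)[C@H]1C[C:2](C)=[N:8][CH:6]=[CH:4]1.[N:9]#[N:7]`: C2-N7 breaks and N9-C4 breaks, and those are the two bonds that go outright. Nothing new forms between atoms that were apart; all the rest is change of order at pairs already joined. C2-N8 rises to a double bond, C4-C6 rises to a double bond, C6-N8 drops to a single bond, and N7-N9 goes from double as drawn to triple, which gives the dinitrogen that leaves.

Now the skeleton, worth drawing out once. The reactant is a bicycle with C2 and C4 as bridgeheads and three bridges of two atoms each between them: N8 and C6, joined by a double bond; N9 and N7, joined by a double bond; and a methylene carbon plus the carbon carrying the methylamide group. The methylene carbon is bonded to C2, the amide-bearing carbon to C4. C2 also carries a methyl group, C4 a hydrogen. Take the N7 and N9 bridge away and the other two bridges stay as one six-membered ring: C2, N8, C6, C4, the amide-bearing carbon, the methylene carbon. No bond of the methyl or methylamide groups changes.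

All the changes sit on C2, N7, N9, C4, C6 and N8, and as drawn these six form a ring of their own in the reactant. Arrows around that ring close on themselves: the pair of N9-C4 moves into C4-C6, the second pair of C6-N8 moves into C2-N8, and the pair of C2-N7 moves into N7-N9. Read backwards, the drawing is dinitrogen adding across C2 and C4 of the product ring. What remains is how high the saddle point stands between this bicycle and the two products.

Energies are electronic, at B3LYP-D3(BJ)/def2-SVP; the barrier is counted from the minimum at the reactant end of the path; each number in a solvent rests on single points at the gas-phase geometries and is set against the gas phase; 0.5 kcal/mol or less counts as about the same. For this step the calculation finds a barrier of 6.9 kcal/mol in the gas phase. In acetonitrile the conductor-like model raises the barrier by 1.9 kcal/mol and SMD raises it by 2.3 kcal/mol. In toluene the conductor-like model raises the barrier by 1.0 kcal/mol and SMD raises it by 1.0 kcal/mol. Acetonitrile leaves the barrier 0.9 kcal/mol above where toluene leaves it, both in the conductor-like model. By charge is meant the IAO charge. The labelled atoms, as drawn, are the bridgehead carbons C2 and C4, the ring carbon C6, the ring nitrogen N8 and the bridge nitrogens N7 and N9, and at them C2-N7 and N9-C4 break, C2-N8 and C4-C6 rise to double bonds, C6-N8 drops to a single bond and N7-N9 goes from double to triple. The labelled atoms bear about as much charge, whatever its sign, at the transition state as at the reactant end of the path. In every 100 steps computed alike whose labelled atoms bear about as much charge, signs aside, at the transition state, acetonitrile in the conductor-like model lowers the barrier in 48, raises it in 17 and leaves it about the same in 35: this step belongs to the 17 with the higher barrier; in SMD acetonitrile raises this step's barrier.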